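Study note on one step: `[H]/N=[C:1](\C)[NH:5][N:8]=[O:7]>>[H]/N=[C:1](C)/[N+:8]([O-:7])=[N:5]\[H]`.

The forecaster thought of this as a pure carbon shift, with C1 sliding from N5 onto N8 across the nitrogen-nitrogen bond. The drawing gives the bookkeeping. In the reactant C1 carries the methyl group and the imine nitrogen, and N5 links C1 to N8, which is doubly bonded to O7. In the product C1 is bonded to N8, N8 bears a formal positive charge and O7 a formal negative one, and N5 is doubly bonded to N8 and keeps its one hydrogen. So C1-N8 forms and N5-C1 breaks; N8-O7 drops to a single bond and N5-N8 rises to a double bond.

The forecaster pictured C1, N5 and N8 as a three-membered arrangement at the transition state. It judged the shift costly because the migrating carbon would have to be partly bonded to both nitrogens at once. It reasoned that the nitrogen-nitrogen bond would be shortening toward a double bond while the oxygen took up negative charge. The forecaster thought the pi system at C1 and the adjacent imine nitrogen could help a little by stabilising a bridged transition state. It assumed that the lone pair on N5 could start the new pi bond between the nitrogens as the carbon slid over. The forecaster concluded that nothing here would lower the barrier dramatically.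

The forecaster expected the carbon to stand roughly above the nitrogen-nitrogen bond, with both carbon-nitrogen distances stretched beyond normal single bonds. It reasoned that the two partial bonds would have to be comparable in length. It reasoned that N5-C1 should be somewhat shorter than C1-N8 because the old bond would keep more of its character. The forecaster judged the product similar to the reactant in stability or slightly better off, and it concluded that the transition state should be roughly midway.

Now the calculation. What follows is electronic energy at ωB97M-V/def2-TZVP on geometries from B3LYP-D3(BJ)/def2-SVP in the gas phase wherever nothing else is named, with each barrier counted from the minimum at the reactant end of the path. The path runs in one stage. Going from `[H]/N=C(\C)NN=O` to `[H]/N=C(C)/[N+]([O-])=N\[H]`, the calculation gives a 67.4 kcal/mol barrier in electronic energy above the minimum at the reactant end of the path at ωB97M-V/def2-TZVP//B3LYP-D3(BJ)/def2-SVP in the gas phase. The blind forecast of 47.0 kcal/mol for the barrier in electronic energy above the minimum at the reactant end of the path at ωB97M-V/def2-TZVP//B3LYP-D3(BJ)/def2-SVP in the gas phase was 20.4 kcal/mol too low.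

Next, the two bonds at the carbon. For the breaking bond the starting structure has N5-C1 at 1.41 Å at the reactant end of the path. The saddle structure then has N5-C1 at 1.95 Å at the transition state. The forecast of 1.80 Å for N5-C1 was 0.15 Å too short, which counts as a hit. For the new bond the optimised product has C1-N8 at 1.53 Å at the product end of the path. Its counterpart in the saddle structure is C1-N8 at 1.81 Å at the transition state. The forecast of 1.92 Å for C1-N8 was 0.11 Å too long, which counts as a hit. Side by side, N5-C1 at the transition state, 1.95 Å, is longer than C1-N8, 1.81 Å. The forecaster's guess that N5-C1 would be the shorter of the two did not hold.

Now the electronic side. Charges are IAO charges and bond orders are Wiberg bond orders in the IAO basis, at B3LYP-D3(BJ)/def2-SVP. Read in pairs, the charges give a charge of -0.21 e on N5 at the reactant end of the path and a charge of -0.36 e on N5 at the transition state. The other nitrogen has a charge of 0.14 e on N8 at the reactant end of the path and a charge of 0.21 e on N8 at the transition state. The migrating carbon has a charge of 0.24 e on C1 at the reactant end of the path and a charge of 0.27 e on C1 at the transition state.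

The saddle structure carries an N5-C1 bond order of 0.41 and a C1-N8 bond order of 0.42. The two bonds around the nitroso-derived end stand at an N8-O7 bond order of 1.62 and an N5-N8 bond order of 1.24. How far along is the step? N5-C1 has covered 64% of the way to its product bond order, and C1-N8 has covered 49% of the way to its product bond order. The two forming and breaking bonds have made 57% of their change in bond order on average, and the calculation adds a synchronicity of 0.86 at the transition state. On the position of the saddle point, the blind forecast that the transition state would be central holds: the saddle point is central.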